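I read the step off its structures, `Br/[CH:5]=[CH:4]/[CH:7]=[CH2:9].O=C/[CH:8]=[CH:6]/c1ccco1>>O=C[C@@H:8]1[C@H:5](Br)[CH:4]=[CH:7][CH2:9][C@H:6]1c1ccco1`, and I begin with the groups. C5 carries the bromine. C4 and C7 are the diene's two inner carbons, each with one hydrogen. C9 is a methylene end. On the other molecule, C8 carries the formyl group and C6 carries the furan ring.

Now the bonds. Two bonds form, C9-C6 and C5-C8. C7-C4 rises to a double bond. C9-C7 drops to a single bond. C4-C5 drops to a single bond. C6-C8 drops to a single bond. The drawn product has a ring of six carbons, with the bromine, the formyl group and the furan ring on three neighbouring ring atoms.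

As drawn, from left to right, this step is a Diels-Alder reaction.

I fix the geometry next. The saddle point and the minima on both sides were optimised at B3LYP-D3(BJ)/def2-SVP, in gas phase. At the saddle point the reacting atoms form a ring of six atoms, and the shape is endo, with the formyl group s-cis to the C6-C8 double bond. Every other level here is a single point on those geometries.

So I have three questions. How high is the barrier at each level? What is the reaction energy at each level? How far does each single point lie from the geometry's own number?

I need my baseline now. Barriers are counted from the separated molecules; unless something else is named they are given in electronic energy, in the gas phase, at B3LYP-D3(BJ)/def2-SVP. My starting point for this step is a barrier above the separated molecules, in electronic energy at B3LYP-D3(BJ)/def2-SVP in the gas phase that comes to 12.4 kcal/mol.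

I take the single points in order of their names. The first one brings a barrier above the separated molecules, in electronic energy at B3LYP/6-31G(d)//B3LYP-D3(BJ)/def2-SVP in the gas phase that comes to 25.4 kcal/mol. The second one keeps that basis set and brings a barrier above the separated molecules, in electronic energy at B3LYP-D3(BJ)/6-31G(d)//B3LYP-D3(BJ)/def2-SVP in the gas phase that comes to 12.6 kcal/mol. The third one brings a barrier above the separated molecules, in electronic energy at M06-2X/6-31G(d)//B3LYP-D3(BJ)/def2-SVP in the gas phase that comes to 13.7 kcal/mol.

I turn to the two ends of the path. The optimised minima carry a reaction energy of -37.5 kcal/mol between the separate, relaxed molecules of the two sides, in electronic energy at B3LYP-D3(BJ)/def2-SVP in the gas phase. I keep the same order for the single points. The first one has a reaction energy of -26.0 kcal/mol between the separate, relaxed molecules of the two sides, in electronic energy at B3LYP/6-31G(d)//B3LYP-D3(BJ)/def2-SVP in the gas phase. The second one has a reaction energy of -37.3 kcal/mol between the separate, relaxed molecules of the two sides, in electronic energy at B3LYP-D3(BJ)/6-31G(d)//B3LYP-D3(BJ)/def2-SVP in the gas phase. The third one has a reaction energy of -44.1 kcal/mol between the separate, relaxed molecules of the two sides, in electronic energy at M06-2X/6-31G(d)//B3LYP-D3(BJ)/def2-SVP in the gas phase.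

That leaves the third question, and I go back to the barrier, one single point at a time. Going from B3LYP-D3(BJ)/def2-SVP to B3LYP/6-31G(d)//B3LYP-D3(BJ)/def2-SVP, in electronic energy in the gas phase, raises the barrier, counted from the separated molecules, by 13.0 kcal/mol. I move to the second single point. Going from B3LYP-D3(BJ)/def2-SVP to B3LYP-D3(BJ)/6-31G(d)//B3LYP-D3(BJ)/def2-SVP, in electronic energy in the gas phase, moves the barrier, counted from the separated molecules, by 0.2 kcal/mol, which counts as about the same. One single point remains. Going from B3LYP-D3(BJ)/def2-SVP to M06-2X/6-31G(d)//B3LYP-D3(BJ)/def2-SVP, in electronic energy in the gas phase, raises the barrier, counted from the separated molecules, by 1.3 kcal/mol.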